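`C[Si](C)(C)[C:9](=[CH2:3])[CH-:1][N+:2]#[C:8]C>>C[Si](C)(C)[C:9]1=[CH:1][N:2]=[C:8](C)[CH2:3]1`

`COC(=O)O[C:9](=[CH2:3])[CH-:1][N+:2]#[C:8]C>>COC(=O)O[C:9]1=[CH:1][N:2]=[C:8](C)[CH2:3]1`

Each of the two reactions drawn here, read from left to right, is a 1,5-electrocyclisation of a C-vinyl nitrile ylide.

Same in both reactions: the open chain C3, C9, C1, N2, C8, with a terminal methylene at C3 and a methyl on C8. C3 is double-bonded to C9, C9 is singly bonded to C1, C1 bears one hydrogen and the formal negative charge, N2 bears the formal positive charge, and C8-N2 is drawn as a triple bond. One bond forms: C8-C3 closes the chain's two ends. No bond breaks as drawn. C9-C3 drops to a single bond, C1-C9 rises to a double bond, and C8-N2 is drawn double on the product side. Neither product carries a formal charge. Each product has a five-membered ring of four carbons and one nitrogen. In it, C3 stays a methylene, C8 keeps its methyl and is double-bonded to N2, and C1 is double-bonded to C9. The one group that changes sits on C9. The trimethylsilyl member has a silicon atom with three methyl groups there; the methoxycarbonyloxy member has an oxygen atom that leads on to a carbonyl and its methoxy end. C9 is no end of the new bond: the group stands next to C3, which is one, and it stays on C9 in the product.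

Both members' barriers are counted from the reactant at its lowest located minimum; gaps of 1.0 kcal/mol or less are left uncalled; no structure is optimised anew in the solvent model: the geometries are the gas-phase ones; all barriers here are electronic energies from one level, B3LYP-D3(BJ)/def2-SVP.

In the gas phase the calculation gives 13.4 kcal/mol for the trimethylsilyl member and 14.3 kcal/mol for the methoxycarbonyloxy member; at 0.9 kcal/mol apart the two are too close to call.

The barriers in a conductor-like polarizable continuum model of toluene are 12.9 kcal/mol for the trimethylsilyl member and 14.4 kcal/mol for the methoxycarbonyloxy member: the trimethylsilyl member has the lower one, by 1.5 kcal/mol.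

From the gas phase to the conductor-like model of toluene the trimethylsilyl member's barrier moves by -0.5 kcal/mol and the methoxycarbonyloxy member's by +0.1 kcal/mol: the gap (the methoxycarbonyloxy member's barrier less the trimethylsilyl member's) goes from +0.9 kcal/mol to +1.5 kcal/mol and so moves by 0.6 kcal/mol.

With 112 pairs of 98 reactions of this class counted, the median size of a barrier's move is 0.1 kcal/mol, that of a gap's move 0.1 kcal/mol; 0.3 kcal/mol or less holds for eight of ten gaps; of the 57 pairs whose gap is called in the gas phase, the order is kept in the conductor-like model of toluene by 53, turned round by none and too close to call for 4; the count holds this pair too.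

For a further pair of this class, take the gap in the gas phase as the estimate of the gap in the conductor-like model of toluene, usually to within 0.3 kcal/mol; against a gap's 0.1 kcal/mol, a barrier's own median move is 0.1 kcal/mol: no more; what is counted is how the change of medium carries through a pair, not the error of the continuum model.

This pair's gap moves by 0.6 kcal/mol, beyond the 0.3 kcal/mol that eight of ten keep; and an order that cannot be called in the gas phase is called in the conductor-like model of toluene: the lower barrier is the trimethylsilyl member's.

How often such an estimate holds was counted on some computed cases of the class; for further cases it may hold less often.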